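`[Pd+:6]<-1<-2([c:2]3cc(C(Nc4nc5ccc(C(=O)O)cc5s4)=O)[nH]c3Br)(<-[CH:1](C#N)=[CH2:5]2)<-[P:4](C)(c2ccccc2[P:3]1(C)C)C`

We start with what the step leaves alone: the pyrrole keeps its bromine and its amide to the benzothiazole carboxylic acid, C1 keeps its nitrile, and P3 and P4 stay on Pd6. On the board we write the step: `[Pd+:6]<-1<-2([c:2]3cc(C(Nc4nc5ccc(C(=O)O)cc5s4)=O)[nH]c3Br)(<-[CH:1](C#N)=[CH2:5]2)<-[P:4](C)(c2ccccc2[P:3]1(C)C)C>>[Pd+:6]<-1<-2([C@H:1](C#N)[CH2:5][c:2]23c([nH]c(c3)C(=O)Nc2nc3ccc(cc3s2)C(=O)O)Br)<-[P:3](c2c([P:4]1(C)C)cccc2)(C)C`. The step is the shift of an aryl carbon from cationic palladium to a bound alkene. An arrow in the drawing shows a ligand atom that lends electrons to the metal, and arrows from neighbouring carbons stand for one side-on hold. Both energies and geometries were taken from a neural network potential, OrbMol v2. In the starting complex Pd6 carries bis(dimethylphosphino)benzene. The system is a singly charged cation, taken without a counterion.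

Now we read the atoms. C1 carries the nitrile, C5 is the alkene end with its two hydrogens, and C2 is the pyrrole carbon beside the carbon that holds the bromine. In the drawing C2-C5 forms while Pd6-C5 breaks, C1-C5 drops from a double to a single bond, Pd6-C1 becomes a σ bond and Pd6-C2 loosens. On the right side of the drawing, the chain C1-C5 runs on to C2, and Pd6 sits on both ends of that chain, closing a ring through the metal.

The drawing leaves us some questions. Which atom stands across the metal from each phosphorus, and do the ligands trade places? Must the alkene turn before C5 reaches C2? Does C2 let go of Pd6?

At the start C2 stands across Pd6 from P4, at the end C1 from P3, and no rearranged form was examined. The alkene starts in the plane of the other ligands, so no turn from an upright form is in the barrier. C2 stays on Pd6 at the end in a looser hold, drawn as an arrow.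

Next we follow the shape through the three points, beginning with the carbons. At the saddle point C2-C5 is 2.05 Å; it is 2.65 Å in the first minimum and 1.51 Å in the second minimum. At the saddle point C1-C5 comes to 1.42 Å; it is 1.36 Å in the first minimum and 1.53 Å in the second minimum. Then we go to the contacts on the metal. Pd6-C2 is 2.06 Å in the first minimum and 2.10 Å at the saddle point. In the first minimum Pd6-C5 is 2.35 Å, at the saddle point 2.38 Å, in the second minimum 2.69 Å. At the transition state Pd6-C1 is 2.15 Å, in the second minimum 2.08 Å. We finish the shape with the phosphorus atoms. Pd6-P4 is 2.35 Å in the first minimum, 2.29 Å in the transition state and 2.23 Å in the second minimum. Pd6-P3 moves from 2.26 Å through 2.28 Å in the transition state to 2.34 Å. The angle P4-Pd6-P3 moves from 85° through 84° at the saddle point to 86°.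

OrbMol v2 was fitted to ωB97M-V/def2-TZVPD; a small network taught at this level on like steps corrected the electronic energies. With that on the board, we turn to the energies and ask what the step costs. The measure is gas-phase electronic energy, from the starting minimum, unless noted. We read off a barrier of 6.5 kcal/mol in electronic energy. One starting conformer lies behind the barrier. Beside it we write a barrier that comes to 7.1 kcal/mol in free energy (298 K, one atmosphere, Grimme's treatment of low modes). Thermal terms stem from the uncorrected potential. The second minimum sits 23.1 kcal/mol below the first in electronic energy. In free energy at 298 K the end lies at -20.7 kcal/mol against the start. The last entry on our board is 29.6 kcal/mol in electronic energy for the reverse step.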